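What has to be known first? The structures, and nothing else: `CC(C)(C)[C:5]1=[CH:7][C@H:6]2[C:2](C)=[CH:4][C@@H:10]1[C:11](=O)[O:9]2>>CC(C)(C)[c:5]1[cH:10][cH:4][c:2](C)[cH:6][cH:7]1.O=[C:11]=[O:9]`. The forecaster thought that the bridge would leave as carbon dioxide and that the remaining six carbons would become a benzene ring. As drawn, from left to right, this step is a retro-Diels-Alder loss of carbon dioxide from the bicyclic adduct of a 2-pyrone and an alkyne.

Before going on, a sceptic reads the drawing atom by atom. The reactant is bicyclic, with a ring of six carbons spanned by a bridge of two atoms. C5 carries the tert-butyl group and is doubly bonded to C7. C2 carries the methyl group and is doubly bonded to C4. C6 and C10 are the bridgeheads, and each bears one hydrogen. From C10 the bridge runs to C11, which holds a doubly bonded oxygen, then to O9 and on to C6. Two bonds must break, C10-C11 and C6-O9. The ring keeps all six of its carbons, and in the product C5 and C2 stand opposite each other.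

What could be foreseen from that alone? The forecaster reasoned that forming the new ring would make the step very strongly downhill, and that this would push the transition state early. The two bonds were expected to break unevenly. The forecaster reasoned that the carbon-oxygen bond was the weaker of the two, and that C6 would gain allylic stabilization from its neighbouring alkene carbon as that bond stretched. It expected C6-O9 to be the longer of the two at the transition state, with C10-C11 somewhat shorter. The forecaster judged the barrier from the large gain of the ring and the typical cost of stretching two sigma bonds.

Now the tests, one at a time. Is there a true saddle point between the two sides? The optimised structure has a single imaginary frequency of 528i cm-1. The path runs in one stage.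

How far apart are the two carbons of the bridge bond at that point? For C10-C11 the calculation gives a C10-C11 distance of 1.54 Å at the reactant end of the path and a C10-C11 distance of 1.72 Å at the transition state. The forecast of 2.05 Å for C10-C11 is 0.33 Å longer than the calculated value.

The carbon-oxygen bond is the next thing to check. On the other side of the bridge, the computed path has a C6-O9 distance of 1.47 Å at the reactant end of the path and a C6-O9 distance of 1.96 Å at the transition state. The forecast of 2.20 Å for C6-O9 is 0.24 Å longer than the calculated value.

A distance alone leaves open what remains of a bond, and a second measure is needed for that. The bond orders are of Wiberg's kind, in the IAO basis and the charges are IAO charges, at B3LYP-D3(BJ)/def2-SVP. What remains of each breaking bond at the saddle point? The bond order of C10-C11 at the transition state, 0.68, is larger than that of C6-O9, 0.43. And how far has each come along its own change? C10-C11 stands at 26% of its change in bond order at the transition state, while C6-O9 stands at 52% of its change in bond order. The imaginary mode offers an independent look at the same two bonds. Of the stretching of the two breaking bonds in the imaginary mode, C6-O9 makes up 59%. The two breaking bonds have made 39% of their change in bond order on average at the transition state. The blind forecast that the transition state would be early holds: this is an early transition state.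

What is happening meanwhile in the ring? The two double bonds of the drawing show a C4-C2 bond order of 1.69 at the transition state and a C5-C7 bond order of 1.66. On the side of C6, the computed structure has a C6-C7 bond order of 1.20 and a C2-C6 bond order of 1.14. On the side of C10, it has a C10-C4 bond order of 1.09 and a C10-C5 bond order of 1.08.

The departing fragment deserves the same check. Within the bridge the saddle point has an O9-C11 bond order of 1.41. Its oxygen appears as O9 with a charge of -0.34 e at the reactant end of the path and O9 with a charge of -0.41 e at the transition state. Its carbon appears as C11 with a charge of 0.52 e at the reactant end of the path and C11 with a charge of 0.52 e at the transition state.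

That leaves the energies, and two things have to be known: how much the whole step releases, and how high the pass is. Barriers are counted from the reactant at its lowest located minimum; unless something else is named they are given in free energy (harmonic, 1 M), in the gas phase, at M06-2X/def2-TZVP//B3LYP-D3(BJ)/def2-SVP. For the whole step the calculation arrives at a -53.3 kcal/mol reaction energy in free energy (harmonic, 1 M) between the separate, relaxed molecules of the two sides at M06-2X/def2-TZVP//B3LYP-D3(BJ)/def2-SVP in the gas phase. For the pass itself it finds a barrier of 18.5 kcal/mol in free energy (harmonic, 1 M) above the reactant at its lowest located minimum at M06-2X/def2-TZVP//B3LYP-D3(BJ)/def2-SVP in the gas phase. The blind forecast of 25.0 kcal/mol for the barrier in free energy (harmonic, 1 M) above the reactant at its lowest located minimum at M06-2X/def2-TZVP//B3LYP-D3(BJ)/def2-SVP in the gas phase lies 6.5 kcal/mol over the calculated value.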